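Notes to self on this step: `CC[N:1]=[N+:6]=[N-:2].C/[CH:4]=[CH:3]\[N+](=O)[O-]>>CC[N:1]1[N:6]=[N:2][C@H:3]([N+](=O)[O-])[C@@H:4]1C`.

The forecaster reasoned that the nitro group would make the alkene strongly electron-poor. The step drawn here, read from left to right, is a 1,3-dipolar cycloaddition of an azide to an alkene. Partner A is `CC[N:1]=[N+:6]=[N-:2]`, which bears N1, N2 and N6, and partner B is `C/[CH:4]=[CH:3]\[N+](=O)[O-]`, which bears C3 and C4. In the azide chain, N1 carries the ethyl group, N6 is the central nitrogen and N2 is the free end. In the alkene, the nitro group stands on C3 and the methyl group on C4. Two bonds form, N1-C4 and N2-C3. The product contains a five-membered ring.

The forecaster expected the filled orbital of the azide and the empty orbital of the alkene to carry the main interaction. It reasoned that the empty orbital should be largest on C4. It reasoned that the filled orbital should be largest on N1. That pairing should pull N1 toward C4. The forecaster expected N1-C4 to be the shorter of the two forming bonds at the transition state, and it expected N2-C3 to be the longer one. For the barrier, the azide would have to bend considerably and the alkene would have to pyramidalize. The forecaster reasoned that the nitro group should lower the barrier through a better orbital match, while the methyl group should take back part of that gain. The forecaster guessed a barrier from that balance. The forecaster reasoned that the reaction should be exothermic because two pi bonds become two sigma bonds. The forecaster concluded that the transition state should therefore be early.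

Now the calculation, which locates a saddle point with a single imaginary frequency of 404i cm-1, and the path runs in one stage. How long are the forming bonds there? The optimised structure has N1-C4 at 2.06 Å at the transition state. The forecast of 2.10 Å for N1-C4 turned out 0.04 Å too long, which counts as a hit. The second new bond sits at N2-C3 at 2.19 Å. The forecast of 2.40 Å for N2-C3 turned out 0.21 Å too long. For scale, the path finishes with N1-C4 at 1.47 Å at the product end of the path and N2-C3 at 1.46 Å.

How far have the bonds come at the saddle point? Charges are IAO charges and bond orders are Wiberg bond orders in the IAO basis, at B3LYP-D3(BJ)/def2-SVP. The new bonds carry an N1-C4 bond order of 0.39 at the transition state and an N2-C3 bond order of 0.32. The old bonds carry an N1-N6 bond order of 1.42, a C4-C3 bond order of 1.44 and an N6-N2 bond order of 2.13. N1-C4 has made 41% of its change in bond order, and N2-C3 has made 32% of its change in bond order. The two forming bonds have made 36% of their change in bond order on average, with a synchronicity of 0.88 at the transition state. The blind forecast that the transition state would be early holds: the saddle point is early.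

Where does the charge go? Partner A has given up 0.07 e of charge at the transition state, and partner B has taken up 0.07 e of charge at the transition state.

Now the energy. Unless something else is named, an energy here is an electronic energy at ωB97M-V/def2-TZVP on geometries from B3LYP-D3(BJ)/def2-SVP in the gas phase and a barrier is counted from the separated molecules. Getting partner A into shape takes 20.1 kcal/mol of electronic energy to distort partner A into its transition-state shape at B3LYP-D3(BJ)/def2-SVP in the gas phase. Partner B needs 10.9 kcal/mol of electronic energy to distort partner B into its transition-state shape at B3LYP-D3(BJ)/def2-SVP in the gas phase. Once in those shapes, the two meet with an electronic interaction energy of -19.8 kcal/mol between the two distorted partners at the transition state at B3LYP-D3(BJ)/def2-SVP in the gas phase. Across the whole step the calculation has a reaction energy of -30.8 kcal/mol between the separate, relaxed molecules of the two sides, in electronic energy at ωB97M-V/def2-TZVP//B3LYP-D3(BJ)/def2-SVP in the gas phase. What does the climb cost? One figure is a barrier of 11.1 kcal/mol above the separated molecules, in electronic energy at B3LYP-D3(BJ)/def2-SVP in the gas phase. The other computed figure is a barrier of 16.5 kcal/mol above the separated molecules, in electronic energy at ωB97M-V/def2-TZVP//B3LYP-D3(BJ)/def2-SVP in the gas phase. The blind forecast of 19.0 kcal/mol for the barrier in electronic energy above the separated molecules at ωB97M-V/def2-TZVP//B3LYP-D3(BJ)/def2-SVP in the gas phase turned out 2.5 kcal/mol too high.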